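Before any calculation, a forecaster could see the drawn structures and which bonds change, but no number of the calculation. The reaction as drawn is `[BH3-:1][NH3+:4].Cc1ccc(C[CH:7]=[O:3])cc1>>[BH2:1][NH2:4].Cc1ccc(C[CH2:7][OH:3])cc1`.

As drawn, from left to right, this step is a transfer of two hydrogens from an amine borane to a carbonyl group.

Partner A is `[BH3-:1][NH3+:4]`, which bears B1, N4, H1 and H4, and partner B is `Cc1ccc(C[CH:7]=[O:3])cc1`, which bears O3 and C7. In partner A, B1 carries H1 and N4 carries H4. In partner B, C7 is double-bonded to O3 and also carries one hydrogen and a methylene group attached to a methyl-substituted benzene ring. H1 must pass from B1 to C7, and H4 must pass from N4 to O3. Thus H1-C7 and H4-O3 form, B1-H1 and H4-N4 break, and C7-O3 drops to a single bond.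

The forecaster expected the transfer of H1 to C7 to lead, since it thought B1-H1 the weaker bond and C7 the better acceptor. The transfer of H4 to O3 was expected to lag and to finish only past the saddle point. At the saddle point H1-C7 should be long but clearly engaged, while H4-N4 should be scarcely stretched. The forecaster concluded that the transition state would be early, since it pictured the proton almost untouched and the hydride partway across. The forecaster judged the carbonyl group an ordinary aliphatic aldehyde, with the ring insulated by the methylene group. The forecaster reasoned that bringing two molecules together at a fixed standard state would add an entropic penalty in free energy, so it expected the barrier to carry that penalty on top of the electronic cost.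

The calculation begins with the shape of the reaction coordinate. The path has a single stage, and the saddle point has a single imaginary frequency of 769i cm-1. Within that mode, H1-C7 makes up 33% of the stretching of the four forming and breaking bonds in the imaginary mode, and H4-O3 makes up 32% of the stretching of the four forming and breaking bonds in the imaginary mode. In the same mode, H4-N4 makes up 19% of the stretching of the four forming and breaking bonds in the imaginary mode, and B1-H1 makes up 15% of the stretching of the four forming and breaking bonds in the imaginary mode.

The carbon side of the exchange has an H1-C7 distance of 1.37 Å at the transition state. The forecast of 1.50 Å for H1-C7 is 0.13 Å longer than the calculated value. The nitrogen side starts from an H4-N4 distance of 1.03 Å at the reactant end of the path and reaches an H4-N4 distance of 1.15 Å at the transition state. The forecast of 1.10 Å for H4-N4 is 0.05 Å shorter than the calculated value and counts as a hit. On the boron side, the distance runs from a B1-H1 distance of 1.23 Å at the reactant end of the path to a B1-H1 distance of 1.38 Å at the transition state. The oxygen side goes from an H4-O3 distance of 1.37 Å to an H4-O3 distance of 0.97 Å at the product end of the path.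

The energies come next. The level is ωB97M-V/def2-TZVP//B3LYP-D3(BJ)/def2-SVP in the gas phase and the energies are given in free energy (harmonic, 1 M), unless something else is named; a barrier is counted from the separated molecules. Between the two sides of the equation lies a -22.5 kcal/mol reaction energy in free energy (harmonic, 1 M) between the separate, relaxed molecules of the two sides at ωB97M-V/def2-TZVP//B3LYP-D3(BJ)/def2-SVP in the gas phase. For the passage over the saddle point, the calculation arrives at a barrier in free energy (harmonic, 1 M) above the separated molecules at ωB97M-V/def2-TZVP//B3LYP-D3(BJ)/def2-SVP in the gas phase that comes to 13.4 kcal/mol. The blind forecast of 28.0 kcal/mol for the barrier in free energy (harmonic, 1 M) above the separated molecules at ωB97M-V/def2-TZVP//B3LYP-D3(BJ)/def2-SVP in the gas phase lies 14.6 kcal/mol over the calculated value.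

Each partner pays for its change of shape: the electronic distortion energy of partner B at B3LYP-D3(BJ)/def2-SVP in the gas phase, 15.8 kcal/mol, is smaller than that of partner A, 21.0 kcal/mol. Between the two partners acts an electronic interaction energy of -42.1 kcal/mol between the two distorted partners at the transition state at B3LYP-D3(BJ)/def2-SVP in the gas phase.

How far each bond has come is the remaining question. By bond order is meant the Wiberg bond order in the IAO basis, by charge the IAO charge, at B3LYP-D3(BJ)/def2-SVP. For the two forming bonds, the bond order of H4-O3 at the transition state, 0.29, is smaller than that of H1-C7, 0.44. For the two breaking bonds, the bond order of B1-H1 at the transition state, 0.49, is smaller than that of H4-N4, 0.60. H1-C7 has made 47% of its change in bond order at the transition state, and B1-H1 has made 49% of its change in bond order. Likewise, H4-O3 has made 31% of its change in bond order, and H4-N4 has made 31% of its change in bond order. On average the four forming and breaking bonds stand at 40% of their change in bond order, with a synchronicity of 0.86 at the transition state.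

Now the position of the saddle point along the path. The blind forecast that the transition state would be early holds: the saddle point is early.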